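The molecule is built on a benzofuran, a five-membered furan ring fused to a benzene ring that carries a hydroxy group. The structure is `o1c2[c:1]([cH:4]cc(c2)O)[c:8]([c:5]1-[c:6]1c(ccc[cH:2]1)Br)-[c:9]1[c:11](cc(O)c[cH:7]1)[OH:3]`. The furan carbon C5 holds a bromophenyl ring through C5-C6, with the bromine ortho to C6. Its furan neighbour C8 holds a dihydroxyphenyl ring through C8-C9, and this is the moving bond. That ring has one hydroxy group on C11 and the other meta to C11. Around C8-C9, C5 bears an aryl ring, C1 belongs to a fused ring, C11 bears a hydroxy group and C7 bears a hydrogen. The motion is a biaryl-type turn through the plane. In the flat form C5 lines up with C7, and C1 with C11. Energies and geometries stem from a neural network potential named OrbMol v2.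

The forecaster placed the crowding of the flat form on both edges: H7 ran into the bromophenyl ring on C5, and the hydroxy group on C11 pushed towards H4. The forecaster reasoned that the five-membered ring splayed its outer bonds, which widened both gaps and kept the barrier well below that of a comparable six-ring biaryl. The bromophenyl ring, already turned well out of the furan plane by its ortho bromine, seemed able to stand upright and present its face to H7, with C6 taking most of that contact. The hydroxy group looked small enough to point its hydrogen away, leaving oxygen against H4 in a mild, partly attractive contact. At the start the forecaster pictured the dihydroxyphenyl ring clearly twisted, its hydroxy hydrogen leaning towards a pi cloud, a slight stabilisation that the flat form would lose. Conjugation in the flat form seemed to give back only a little, and the forecaster settled on a moderate barrier and a wide starting twist.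

The calculated path runs as follows. The potential mimics ωB97M-V/def2-TZVPD. The angle between the two ring planes is about 50° before the turn, 1° at the saddle point and about 55° after the turn. The guess of 57° for the twist at the start was about 7° too wide. The torsion angle C5-C8-C9-C11 is 180° in the transition state. Where C5 passes C7, C6···H7 closes to 2.19 Å at the saddle point. On the edge where C1 faces C11, the closest contact at the saddle point is H4···O3 at 2.04 Å. A turn about C5-C6 comes with the motion. C8-C9 runs from 1.47 Å through 1.49 Å at the saddle point to 1.47 Å. At the saddle point the angle C5-C8-C9 comes to 124°; it is 126° before the turn and 126° after the turn. The energies come next. Gas-phase electronic energy is meant, counted from the starting minimum, save where noted. The turn costs a 10.2 kcal/mol barrier in electronic energy. A single initial conformer stands behind the barrier. Thermal corrections give 10.8 kcal/mol as the free energy of activation at 298 K (Grimme's treatment of low modes). For the barrier in electronic energy the forecast came to 10.5 kcal/mol, 0.3 kcal/mol too high. End minus start comes to 0.3 kcal/mol in electronic energy, and the two count as level. In free energy at 298 K, end minus start is 0.0 kcal/mol. The passage with C5 facing C11 was not computed.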